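`C[CH:2]=[N+:4]=[N-:9].CN(C)[C:8]#[C:1]C`

Five atoms make up the ring in which the bonds change: C2, N4, N9, C1 and C8. I write the step down and read it from there: `C[CH:2]=[N+:4]=[N-:9].CN(C)[C:8]#[C:1]C>>CN(C)[C:8]1=[C:1](C)[N:9]=[N:4][C@@H:2]1C`. The step drawn here, read from left to right, is a 1,3-dipolar cycloaddition of a diazo compound to an alkyne.

I take the diazo side. C2 carries a methyl group and a hydrogen. C2 is doubly bonded to N4. N4 holds the formal plus charge and N9, at the end of the chain, the formal minus charge. I take the alkyne side. C8 carries the dimethylamino group. C1 carries a methyl group. C8 and C1 share the triple bond.

Now I pair the ends by the labels. C2 meets C8. N9 meets C1. That gives me the two bonds that form: C2-C8 and N9-C1. I check the rest of the drawing. C2-N4 drops to a single bond. C8-C1 is drawn as a double bond on the product side. The dimethylamino group stays on C8, now a ring atom next to C2. The methyl group stays on C1, next to N9. The drawn product carries no formal charges. That is all the structures tell me. The rest I need from the calculation.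

I fix the terms before any number: the setting, unless another is named: electronic energy, B3LYP-D3(BJ)/def2-SVP, the gas phase, with a barrier measured from the complex of the two partners. Bond orders are Wiberg bond orders in the IAO basis. I begin with the two contacts, C2 to C8 and N9 to C1. 3% into the stretch of the path in which the bonds change, the electronic energy at B3LYP-D3(BJ)/def2-SVP in the gas phase stands at 15.9 kcal/mol above the complex of the two partners; C2-C8 is 2.66 Å long (bond order 0.06), N9-C1 is 2.55 Å long (0.06).

Where does the transition state lie? The transition state comes at 30% of the stretch of the path in which the bonds change. How high is it? The climb comes out as a 22.5 kcal/mol barrier at B3LYP-D3(BJ)/def2-SVP in the gas phase, in electronic energy, above the complex of the two partners. Beside it stands a 24.3 kcal/mol barrier at ωB97M-V/def2-TZVP//B3LYP-D3(BJ)/def2-SVP in the gas phase, in electronic energy, above the complex of the two partners. Is that early or late? Early or late is judged here by the bond orders: on average the two forming bonds have come 25% of their way at the transition state (early under 40%, late over 60%), which makes it early; the place on the way, in per cent of the stretch, is a second measure. The path has a single stage.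

I look at C2-C8 and N9-C1 once more. 100% into the stretch of the path in which the bonds change, the electronic energy at B3LYP-D3(BJ)/def2-SVP in the gas phase stands at 39.5 kcal/mol below the complex of the two partners; C2-C8 is 1.57 Å long (bond order 0.96), N9-C1 is 1.50 Å long (1.05). From the point at 100% of that stretch the energy has 14.2 kcal/mol yet to fall to the minimum at the product end of the path. The whole step carries a reaction energy of -53.7 kcal/mol at B3LYP-D3(BJ)/def2-SVP in the gas phase, in electronic energy, between the minima at the two ends of the path.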